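`CC(=O)Oc1cccc([C:4]#[N+:3][S-:7])c1.[CH:5]#[CH:2]`

A benzene ring sits on C4, and a single hydrogen sits on each of C5 and C2, in the step `CC(=O)Oc1cccc([C:4]#[N+:3][S-:7])c1.[CH:5]#[CH:2]>>CC(=O)Oc1cccc(-[c:4]2[n:3][s:7][cH:2][cH:5]2)c1`. As drawn, from left to right, this step is a 1,3-dipolar cycloaddition of a nitrile sulfide to an alkyne.

One reactant, `CC(=O)Oc1cccc([C:4]#[N+:3][S-:7])c1`, is a benzene ring with two substituents meta to each other: an acetoxy group, bound through its ester oxygen, and the nitrile sulfide unit, bound through C4. Within that unit, a triple bond is drawn between C4 and N3, and a single bond joins N3 to S7. N3 bears a formal positive charge and S7 a formal negative charge. The other reactant, `[CH:5]#[CH:2]`, is acetylene, with a triple bond drawn between C5 and C2. Its two carbons are equivalent as drawn, so the labels serve only to mark which carbon meets which end of the nitrile sulfide unit.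

The product, `CC(=O)Oc1cccc(-[c:4]2[cH:5][cH:2][s:7][n:3]2)c1`, is a molecule with no formal charges, in which a five-membered isothiazole ring is joined by a single bond to the benzene ring. Two bonds are new on the product side: C4-C5 links the carbon bearing the benzene ring to one alkyne carbon, and S7-C2 links the sulfur to the other. No bond breaks as drawn. In the new ring, C4 stands between N3 and C5, while S7 stands between N3 and C2, and C2 is bonded to C5.

Each reaction energy is taken between the separate, relaxed molecules of the two sides; the energies are electronic, in the gas phase; the two levels differ in how the energy is computed, not in the structures: the geometries are those of B3LYP-D3(BJ)/def2-SVP. This step's reaction energy is -82.5 kcal/mol at M06-2X/def2-TZVP and -88.4 kcal/mol at ωB97M-V/def2-TZVP; the shift is -5.9 kcal/mol. For this class (396 counted steps), shifts run from -7.8 kcal/mol to -5.9 kcal/mol in eight cases of ten, with a median of -6.8 kcal/mol; among those counted, this step lies at the upper end of that span. On a further step of the class, its reaction energy at M06-2X/def2-TZVP less 6.8 kcal/mol stands for the one at ωB97M-V/def2-TZVP, usually to within 1.0 kcal/mol, that span's farthest reach from its median; the margin tells how well the one level can stand in for the other in this class, not how accurate either is. For this step the rule yields -82.5 kcal/mol less 6.8 kcal/mol, that is -89.3 kcal/mol; the value computed at ωB97M-V/def2-TZVP is -88.4 kcal/mol; the two values lie 0.9 kcal/mol apart, inside the margin.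

How often such an estimate holds was counted on some computed cases of the class; for further cases it may hold less often.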